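Start with what you can read off the drawing, `N#CC[C:8](CC#N)=[C:5]=O.FC(F)(F)[C:4]#[CH:1]>>N#CC[C:8]1(CC#N)[C:5](=O)[C:4](C(F)(F)F)=[CH:1]1`: which groups sit on the reacting atoms? As drawn, from left to right, this step is a [2+2] cycloaddition of a ketene with an alkyne to a cyclobutenone. On the left you have two molecules. One is the ketene `N#CC[C:8](=[C:5]=O)CC#N`: C8 carries two cyanomethyl groups, each joined to it through its methylene carbon, and C8 is double-bonded to C5, which is double-bonded in turn to oxygen. And the other? That is the alkyne `[CH:1]#[C:4]C(F)(F)F`, where a triple bond joins C4 and C1; C4 carries a trifluoromethyl group and C1 carries a hydrogen. On the right you find one molecule, the cyclobutenone `N#CC[C:8]1(CC#N)[CH:1]=[C:4](C(F)(F)F)[C:5]1=O`. Its ring has four members. Which bonds are new on this side? Two of them: C8-C1 forms, and C5-C4 forms. Is any bond gone? No pair of atoms bonded on the left comes apart on the right. C8-C5 drops to a single bond. C4-C1, triple on the left, stands as a double bond on the right. Now ask who has become whose neighbour. The carbon with the hydrogen, C1, is bonded to C8, the carbon with the two cyanomethyl groups. The carbon with the trifluoromethyl group, C4, is bonded to the carbonyl carbon C5. You can see that C8 has four single bonds in the product: two to the methylene carbons, one to C5 and one to C1. One set of geometries, optimised at B3LYP-D3(BJ)/def2-SVP, serves both levels; reaction energies are differences between the separate, relaxed molecules of the two sides; the comparison is of electronic energies in the gas phase. At B3LYP-D3(BJ)/def2-SVP this step's reaction energy is -49.6 kcal/mol; at B3LYP-D3(BJ)/def2-TZVP it is -42.1 kcal/mol; that is a shift of +7.5 kcal/mol. Among the 108 steps counted for this class, the median shift is +7.3 kcal/mol, with eight of ten between +6.0 kcal/mol and +9.0 kcal/mol; this step is among those counted and lies inside that span. As to a further step of the class, its reaction energy at B3LYP-D3(BJ)/def2-SVP plus 7.3 kcal/mol stands for the one at B3LYP-D3(BJ)/def2-TZVP, usually to within 1.7 kcal/mol (how far that span reaches from its median); the margin is on the shift between the two levels alone, not on how accurate either level is. For this step the rule yields -49.6 kcal/mol plus 7.3 kcal/mol, that is -42.3 kcal/mol, against -42.1 kcal/mol at B3LYP-D3(BJ)/def2-TZVP; the difference, 0.2 kcal/mol, is inside the margin; taken over unchanged, the value at B3LYP-D3(BJ)/def2-SVP would lie 7.5 kcal/mol from the one at B3LYP-D3(BJ)/def2-TZVP.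

How often such an estimate holds was counted on some computed cases of the class; for further cases it may hold less often.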